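`CC(=O)c1ccc([C:4]2=[C:2](Cl)[C:1](=[O:8])[C:5](=[O:6])[O:9]2)cc1>>CC(=O)c1ccc([C:4]([C:2](Cl)=[C:1]=[O:8])=[O:9])cc1.[C-:5]#[O+:6]`

`COc1ccc([C:4]2=[C:2](Cl)[C:1](=[O:8])[C:5](=[O:6])[O:9]2)cc1>>COc1ccc([C:4]([C:2](Cl)=[C:1]=[O:8])=[O:9])cc1.[C-:5]#[O+:6]`

One class holds both reactions shown: taken from left to right as drawn, either one is a loss of carbon monoxide from a furan-2,3-dione to an alpha-oxoketene.

The two reactions differ in a single group: it is 4-acetylphenyl in the 4-acetylphenyl member and 4-methoxyphenyl in the 4-methoxyphenyl member. The left-hand side of each reaction holds one molecule, built on a five-membered ring of four carbons and one oxygen. That ring runs from O9 through C5, C1 and C2 to C4 and closes back on O9. C5 carries O6 and C1 carries O8, each as a carbonyl group, C2 carries the chlorine, and C2 and C4 share a double bond. The right-hand side holds two molecules. One is the open-chain alpha-oxoketene, where C4 is a carbonyl carbon with O9 and C1 is the ketene end with O8. The other is carbon monoxide, made of C5 and O6. Two bonds break, O9-C5 and C5-C1, and no pair of atoms is newly joined. O9-C4 rises to a double bond, C1-C2 rises to a double bond and C5-O6 rises to a triple bond, while C2-C4 drops to a single bond. On both sides of each reaction, the changed group is attached through its phenyl ring to C4, an atom whose bonds change. The acetyl or methoxy group itself lies further off, at the para position of that phenyl ring.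

For both members the reaction energy is taken between the separate, relaxed molecules of the two sides, right-hand side less left-hand side; neither kind of energy has structures of its own: structures and harmonic frequencies are those of B3LYP-D3(BJ)/def2-SVP; neither the level nor the medium changes: each number is a reaction energy at B3LYP-D3(BJ)/def2-SVP in the gas phase; a difference of 1.0 kcal/mol or less is too close to call; above that, the lower reaction energy is the more negative or less positive one; each free energy is that of ideal gases at 1 atm and 298.15 K; where one molecule becomes two, vibration is traded for the free motion of a further molecule, and the entropy so gained puts the reaction energy in free energy below the electronic one. The 4-acetylphenyl member has a reaction energy of 28.8 kcal/mol in electronic energy, the 4-methoxyphenyl member one of 30.2 kcal/mol: the 4-acetylphenyl member is lower in reaction energy by 1.4 kcal/mol. The 4-acetylphenyl member's reaction energy in free energy amounts to 13.1 kcal/mol, the 4-methoxyphenyl member's to 14.4 kcal/mol; the difference comes to 1.3 kcal/mol, and the lower value belongs to the 4-acetylphenyl member. The difference, the 4-methoxyphenyl member's reaction energy less the 4-acetylphenyl member's, is itself a reaction energy: that of a formal exchange, the 4-methoxyphenyl member's reaction run forwards and the 4-acetylphenyl member's run backwards. As the kind of energy changes, the 4-acetylphenyl member's reaction energy shifts by -15.7 kcal/mol, the 4-methoxyphenyl member's by -15.8 kcal/mol: the difference goes from +1.4 kcal/mol to +1.3 kcal/mol, a change of 0.1 kcal/mol. In this class, where 341 pairs of 235 reactions are counted, a pair's difference changes by a median of 0.3 kcal/mol, against 15.7 kcal/mol for a reaction energy alone, both as sizes; in eight pairs out of ten the change is 0.6 kcal/mol or less; a lower member is named in electronic energy in 196 pairs; in free energy that member stays lower in 188, gives way in none, and the call is too close in 8; that count includes this pair. For one more pair from the class, no correction is applied: the difference in electronic energy is taken over in free energy, and eight times out of ten that misses by 0.6 kcal/mol or less; the ranking is kept in 188 of 196 ranked pairs; the 0.3 kcal/mol of a difference compares with 15.7 kcal/mol for a reaction energy on its own: at least double; what is measured is the change of the kind of energy, not the error of the harmonic treatment. This pair's own difference changes by 0.1 kcal/mol between the two settings, within the rule's 0.6 kcal/mol; and the 4-acetylphenyl member keeps the lower reaction energy from electronic energy to free energy.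

How often such an estimate holds was counted on some computed cases of the class; for further cases it may hold less often.

On the same geometries the more reliable ωB97M-V/def2-TZVP gives electronic reaction energies of +20.1 kcal/mol for the 4-acetylphenyl member and +21.6 kcal/mol for the 4-methoxyphenyl member.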